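`C/[CH:6]=[CH:8]/[CH:7]=[CH2:5].C[C:1](C=O)=[CH2:9]`

What does swapping the methyl group on C6 of the diene for a methoxy group do to this ring-forming reaction?

Let us start with what the drawings show. The methyl member is `C/[CH:6]=[CH:8]/[CH:7]=[CH2:5].C[C:1](C=O)=[CH2:9]>>C[C@@H:6]1[CH:8]=[CH:7][CH2:5][CH2:9][C@:1]1(C)C=O`, and the methoxy member is `CO/[CH:6]=[CH:8]/[CH:7]=[CH2:5].C[C:1](C=O)=[CH2:9]>>CO[C@@H:6]1[CH:8]=[CH:7][CH2:5][CH2:9][C@:1]1(C)C=O`. The partner is the same in both: the dienophile `[CH2:9]=[C:1](C)C=O`, whose C1 carries a methyl group and a formyl group, and whose other end, C9, is a methylene end. The diene runs from its methylene end C5 through C7 and C8 to C6. C6 holds the group we vary, directly on an atom that gains a bond. Reading across the arrow, C5-C9 forms and C6-C1 forms, closing a ring of six atoms. In the same step C7-C8 rises to a double bond, while C5-C7, C8-C6 and C9-C1 each drop to a single bond.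

Before any number, consider what the structures alone suggested to a forecaster. The forecaster reasoned that a methoxy group on C6 would donate strongly, pushing electron density towards C5 and raising the diene's highest occupied orbital. It reasoned that the match with an electron-poor dienophile would improve, and that a methyl group would give a much smaller electronic gain. The forecaster judged that any penalty from the group's size would largely cancel between the two members. The forecaster expected the methoxy member to have the lower barrier, and it guessed how wide the gap would be.

Energies are given in electronic energy at ωB97M-V/def2-TZVP//B3LYP-D3(BJ)/def2-SVP in the gas phase and a barrier is counted from the separated molecules, unless something else is named. The blind forecast that the methoxy member would have the lower barrier holds: the barrier in electronic energy above the separated molecules at ωB97M-V/def2-TZVP//B3LYP-D3(BJ)/def2-SVP in the gas phase for the methoxy member, 17.6 kcal/mol, is lower than that for the methyl member, 19.1 kcal/mol. The blind forecast of 3.0 kcal/mol for the gap by which the methoxy member would lie below the other, both barriers taken in electronic energy above the separated molecules at ωB97M-V/def2-TZVP//B3LYP-D3(BJ)/def2-SVP in the gas phase, came out 1.5 kcal/mol too large, which counts as a hit. Stated from one member to the other, the barrier in electronic energy above the separated molecules at ωB97M-V/def2-TZVP//B3LYP-D3(BJ)/def2-SVP in the gas phase of the methoxy member lies 1.5 kcal/mol below that of the methyl member.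

Now we can go through the transition states, one bond at a time. Charges are IAO charges and bond orders are Wiberg bond orders in the IAO basis, at B3LYP-D3(BJ)/def2-SVP. Which of the two new bonds, C6-C1 at the changed carbon or C5-C9 at the methylene ends, has come further? At the transition state of the methyl member, C5-C9 is further along than C6-C1, and at the transition state of the methoxy member, C6-C1 is less advanced than C5-C9. As for the place on the path, the transition state is early in both members.

Next, look at the atom that holds the group. The charge on C6 at the transition state of the methoxy member, 0.09 e, is more positive than that at the transition state of the methyl member, -0.10 e. Its bonding partner C1 bears a charge of -0.05 e on C1 at the transition state of the methyl member, against a charge of -0.07 e on C1 at the transition state of the methoxy member. For the remaining measures of the two saddle points, the two members are about the same in the mean share of their change in bond order that the two forming bonds have made, the charge on C5, the charge on C9 and the synchronicity, all at the transition state.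

Then comes the end of the step, where the reaction energy in electronic energy between the separate, relaxed molecules of the two sides at ωB97M-V/def2-TZVP//B3LYP-D3(BJ)/def2-SVP in the gas phase for the methoxy member, -37.8 kcal/mol, is higher than that for the methyl member, -40.0 kcal/mol. Finally, here is the pair of barriers at the level used for the geometries: the barrier in electronic energy above the separated molecules at B3LYP-D3(BJ)/def2-SVP in the gas phase for the methoxy member, 9.7 kcal/mol, is lower than that for the methyl member, 11.5 kcal/mol.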